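The bonds to be made and broken stand, by atom label, in the reaction `O=C1C=CC(=O)[CH:8]=[C:5]1Cl.C[C:10](=[O:4])[O:9][OH:2]>>O=C1C=CC(=O)[C@@H:8]2[C@@:5]1(Cl)[O:2]2.C[C:10]([OH:4])=[O:9]`. The step drawn here, read from left to right, is an epoxidation of an alkene by a peracid (the Prilezhaev reaction). Three bonds have to form, C5-O2, C8-O2 and H2-O4, and two have to break, O2-H2 and O2-O9. The alkene is a chlorobenzoquinone, `O=C1C=CC(=O)[C:5](Cl)=[CH:8]1`: a six-membered carbon ring with two carbonyl groups opposite each other and two carbon-carbon double bonds between them. The double bond that reacts is C5-C8. C5 carries the chlorine atom and is joined to one ring carbonyl carbon; C8 carries a hydrogen atom and is joined to the other. The second ring double bond and the two ring carbonyl groups are drawn unchanged on the product side. The peracid is peracetic acid, `C[C:10](=[O:4])[O:9][OH:2]`. Its C10 bears a methyl group, is double-bonded to O4 and single-bonded to O9; O9 is joined to O2, and O2 carries H2. O2 is the oxygen atom handed to the alkene, and H2 passes to O4. C5-C8 drops to a single bond. In the acid part, C10-O4 drops to a single bond and O9-C10 rises to a double bond, so the two oxygen atoms on C10 exchange roles. New in `O=C1C=CC(=O)[C@:5]2(Cl)[O:2][C@H:8]12` is a three-membered ring of C5, C8 and O2, fused to the six-membered ring: C5 now bears chlorine and oxygen, C8 hydrogen and oxygen. The other product, `C[C:10](=[O:9])[OH:4]`, is acetic acid, with O9 as its carbonyl oxygen. Electronic energies in the gas phase, barriers from the separated molecules; both levels on geometries from B3LYP-D3(BJ)/def2-SVP. This step's barrier reads 17.5 kcal/mol at B3LYP-D3(BJ)/def2-SVP and 20.7 kcal/mol at B3LYP-D3(BJ)/def2-TZVP, a move by +3.2 kcal/mol. Among the 149 steps of its class computed alike the median move is +1.9 kcal/mol; between +0.8 kcal/mol and +3.1 kcal/mol lie eight of ten: this step lies over the upper end of that span. In eight of ten or more of these steps the class's median, added to the barrier at B3LYP-D3(BJ)/def2-SVP, gave the barrier at B3LYP-D3(BJ)/def2-TZVP to within 1.2 kcal/mol: on a next step of the class computed alike allow for that much. This step's own sum, 19.4 kcal/mol, misses its barrier at B3LYP-D3(BJ)/def2-TZVP by 1.3 kcal/mol: more than the allowance.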